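What sits at the reacting atoms of this step, and which bonds change between its two sides?

Start from the drawing, `N#Cc1cccc([C:5]2=[C:4](Cl)[C@H:6]3CC[C@@H:3]2[C:8]3=[O:9])c1>>N#Cc1cccc([C:5]2=[CH:3]CC[CH:6]=[C:4]2Cl)c1.[C-:8]#[O+:9]`. The carbonyl carbon C8 is bonded to O9 and to C3 and C6, and each of those two ring carbons carries one hydrogen and one methylene group. C3 is also bonded to C5, which bears a benzene ring with a cyano group in the meta position. C6 is also bonded to C4, which bears a chlorine atom, and C4 and C5 are joined by a double bond.

The step drawn here, read from left to right, is a cheletropic loss of carbon monoxide from a cyclic ketone to a diene.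

On the left stands one molecule, a bicyclic ketone: a six-membered carbon ring spanned by a one-carbon bridge, and that bridge is the carbonyl carbon. On the right stand two molecules. One is the diene, a six-membered carbon ring with two double bonds. The other is carbon monoxide, drawn with a formal negative charge on C8 and a formal positive charge on O9.

No new pair of atoms becomes bonded. C6-C8 breaks and C3-C8 breaks, and O9 is then the only partner of C8. C8-O9 rises to a triple bond. In the ring, C6-C4 rises to a double bond, C5-C3 rises to a double bond, and C4-C5 drops to a single bond. The chlorine-bearing carbon C4 now has its double bond to C6, and the aryl-bearing carbon C5 has its double bond to C3.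

All energies are electronic energies in the gas phase; each reaction energy is taken between the separate, relaxed molecules of the two sides; only the level of the energy changes: the geometries are those of B3LYP-D3(BJ)/def2-SVP. For this step the calculation gives a reaction energy of 6.7 kcal/mol at M06-2X/def2-TZVP and of 8.7 kcal/mol at ωB97M-V/def2-TZVP, a shift of +2.0 kcal/mol. Over 454 counted steps of this class, the median shift is +1.8 kcal/mol, with eight of ten between +1.0 kcal/mol and +2.6 kcal/mol; among those counted, this step lies inside that span. Given a further step of the class, the estimate of the reaction energy at ωB97M-V/def2-TZVP is the value at M06-2X/def2-TZVP plus 1.8 kcal/mol, allowing 0.8 kcal/mol, that span's farthest reach from its median; the margin tells how well the one level can stand in for the other in this class, not how accurate either is. Worked on this step, 6.7 kcal/mol plus 1.8 kcal/mol makes 8.5 kcal/mol, against 8.7 kcal/mol at ωB97M-V/def2-TZVP; 0.2 kcal/mol apart, inside the margin.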